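`COC[N:5]=[N+:3]=[N-:1].FC(F)(F)OC[C:8]#[CH:7]>>COC[n:5]1[n:3][n:1][cH:7][c:8]1COC(F)(F)F`

`COC[N:5]=[N+:3]=[N-:1].FC(F)(F)C[C:8]#[CH:7]>>COC[n:5]1[n:3][n:1][cH:7][c:8]1CC(F)(F)F`

As drawn, from left to right, either reaction is a 1,3-dipolar cycloaddition of an azide to an alkyne.

The single change between the two structures lies in the alkyne: the trifluoromethoxy member has a trifluoromethoxy group where the trifluoromethyl member has a trifluoromethyl group. In each alkyne that group stands on a methylene carbon joined to C8, the trifluoromethoxy group attached through its oxygen and the trifluoromethyl group through its carbon. The alkyne is terminal: C7 bears hydrogen, and C8-C7 is the triple bond. The other partner is the same in both members, methoxymethyl azide, whose methylene carbon is joined to N5 at one end of the chain N5, N3, N1. In both reactions two bonds form, N5-C8 and N1-C7, and no bond breaks as drawn. The changed group sits on the atom next to C8, an atom that gains a bond. Each product is a five-membered ring of N5, N3, N1, C7 and C8. N5 keeps the methoxymethyl group, C7 its hydrogen, and C8 the methylene carbon with the changed group: a trifluoromethoxymethyl substituent in the trifluoromethoxy member's product, a trifluoroethyl substituent in the trifluoromethyl member's.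

No lower barrier is named where the two lie within 1.0 kcal/mol; electronic energy and the gas phase hold for every barrier here; one set of geometries, from B3LYP-D3(BJ)/def2-SVP, serves both levels; the two barriers have one kind of zero: the separated molecules.

At B3LYP-D3(BJ)/def2-SVP, the trifluoromethoxy member has a barrier of 9.5 kcal/mol and the trifluoromethyl member one of 12.6 kcal/mol; the gap is 3.1 kcal/mol, and the lower barrier is the trifluoromethoxy member's.

The trifluoromethoxy member's barrier stands at 16.7 kcal/mol and the trifluoromethyl member's at 18.9 kcal/mol at ωB97M-V/def2-TZVP: the trifluoromethoxy member has the lower one, by 2.2 kcal/mol.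

Set against B3LYP-D3(BJ)/def2-SVP, ωB97M-V/def2-TZVP moves the trifluoromethoxy member's barrier by +7.2 kcal/mol and the trifluoromethyl member's by +6.3 kcal/mol; taken as the trifluoromethyl member's barrier less the trifluoromethoxy member's, the gap is +3.1 kcal/mol at B3LYP-D3(BJ)/def2-SVP and +2.2 kcal/mol at ωB97M-V/def2-TZVP, a move of 0.9 kcal/mol.

Among 420 counted pairs that 327 reactions of the class form, barriers move by 6.0 kcal/mol in the median, gaps by 0.4 kcal/mol, each taken without its sign; in eight of ten pairs the gap moves by 0.7 kcal/mol at most; among the 226 pairs with a called gap at B3LYP-D3(BJ)/def2-SVP the order is the same at ωB97M-V/def2-TZVP for 192, the other way round for 1 and too close to call for 33; this pair is among those counted.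

Turning to a further pair of the class, the gap at ωB97M-V/def2-TZVP is estimated as the gap at B3LYP-D3(BJ)/def2-SVP, plus or minus 0.7 kcal/mol in eight cases of ten; a barrier by itself moves by 6.0 kcal/mol in the median, at least twice as far as a gap (0.4 kcal/mol); what is counted is how the change of level carries through a pair, not the error of either level.

With 0.9 kcal/mol, the move of this pair's gap lies beyond the 0.7 kcal/mol that eight of ten keep; the pair's order holds: the trifluoromethoxy member has the lower barrier at B3LYP-D3(BJ)/def2-SVP and at ωB97M-V/def2-TZVP.

How often such an estimate holds was counted on some computed cases of the class; for further cases it may hold less often.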